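In `COC(=O)C[c:5]1[n:10][n:3][cH:6][n:1][n:11]1.C[C:8]#[CH:7]>>COC(=O)C[C@@:5]12[N:10]=[N:3][C@@H:6]([N:1]=[N:11]1)[C:8](C)=[CH:7]2`, C5 of the six-membered ring carries a methylene group bearing a methyl ester, C6 carries a hydrogen, C8 of the alkyne carries a methyl group, and C7 carries a hydrogen. As drawn, from left to right, this step is a Diels-Alder reaction of an azine with an alkyne. The left side holds two molecules. One is `COC(=O)C[c:5]1[n:10][n:3][cH:6][n:1][n:11]1`, whose ring consists of four nitrogen atoms and two carbon atoms, with C5 flanked by N10 and N11 and C6 flanked by N3 and N1. The other is propyne, `[CH:7]#[C:8]C`, with its triple bond between C7 and C8. The right side holds one bicyclic molecule, `COC(=O)C[C@:5]12[CH:7]=[C:8](C)[C@H:6]([N:1]=[N:11]1)[N:3]=[N:10]2`, with C5 and C6 as its bridgeheads. Three bridges of two atoms each link them: N10 and N3, N11 and N1, C7 and C8. The two new bonds are C5-C7 and C6-C8, and no connection between atoms is lost. C7-C8 is triple on the left and double on the right. Each of C5-N10, C5-N11, N3-C6 and N1-C6 drops to a single bond, and each of N10-N3 and N11-N1 rises to a double bond. The hydrogen-bearing alkyne carbon C7 joins the ester-bearing ring carbon C5, and the methyl-bearing alkyne carbon C8 joins the hydrogen-bearing ring carbon C6. A reaction energy is the difference between the separate, relaxed molecules of the two sides; the energies are electronic, in the gas phase; the geometries come from B3LYP-D3(BJ)/def2-SVP and stay the same at both levels. The reaction energy of this step is -36.9 kcal/mol at M06-2X/def2-TZVP, -39.8 kcal/mol at ωB97M-V/def2-TZVP; the shift is -2.9 kcal/mol. Over 182 counted steps of this class, the median shift is -3.1 kcal/mol and eight of ten fall between -4.0 kcal/mol and -2.2 kcal/mol; among those counted, this step lies inside that span. With a further step of this class in hand, take 3.1 kcal/mol off the value at M06-2X/def2-TZVP, and the result estimates that step's reaction energy at ωB97M-V/def2-TZVP, allowing 0.9 kcal/mol, that span's farthest reach from its median; such a margin covers the move from one level to the other and says nothing of the error left at the second. This step by the rule: -36.9 kcal/mol less 3.1 kcal/mol comes to -40.0 kcal/mol, against -39.8 kcal/mol at ωB97M-V/def2-TZVP, a gap of 0.2 kcal/mol, inside the margin; taken over unchanged, the value at M06-2X/def2-TZVP would lie 2.9 kcal/mol from the one at ωB97M-V/def2-TZVP.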